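Student: When these two molecules close up to a ring, where along the path does the top of the climb lie, and what do the two new bonds look like there?

Let us begin at the reactant end, with both molecules still as drawn. The one partner is `COc1ccc([CH:2]=[N+:7]=[N-:6])cc1`. Its carbon C2 carries the methoxyphenyl ring and a hydrogen, and it is joined by a double bond to N7, which bears a formal positive charge. N7 in turn is joined by a double bond to the terminal N6, which bears the formal negative charge. The other partner is `CS[CH:8]=[CH2:5]`, an alkene in which C8 carries the methylthio group and C5 is the plain methylene end.

Now look at the product, `COc1ccc([C@@H:2]2[N:7]=[N:6][C@H:8](SC)[CH2:5]2)cc1`. C2 is bonded to C5, and N6 is bonded to C8, so a ring of five atoms has closed: C2, N7, N6, C8 and C5. Two bonds form, C2-C5 and N6-C8. Inside the partners, C2-N7 drops to a single bond and C5-C8 drops to a single bond. The formal charges on the two nitrogen atoms are gone, and both C2 and C8 have become stereocentres.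

That leaves your questions, and I add some of my own. Where in the course of the bond changes does the transition state stand? How long are C2-C5 and N6-C8 at chosen places on the way, and what bond order does each have there? Is there one run of bond changes or are there several? How high is the barrier?

Two conventions are needed for the walk. On the energies, what follows is electronic energy at B3LYP-D3(BJ)/def2-SVP in the gas phase wherever nothing else is named, with each barrier counted from the complex of the two partners. On the bonds, the bond orders are of Wiberg's kind, in the IAO basis.

Start on the reactant side of the path and look at the two gaps that are to close, the one between C2 and C5 and the one between N6 and C8. In the calculation, 24% into the stretch of the path in which the bonds change, the electronic energy at B3LYP-D3(BJ)/def2-SVP in the gas phase stands at 14.8 kcal/mol above the complex of the two partners; C2-C5 is 2.37 Å long (bond order 0.19), N6-C8 is 2.44 Å long (0.15).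

Next comes the place of the saddle point itself. The computed path shows that the transition state lies at 38% of the stretch of the path in which the bonds change. As to its character, judged by how far the bond changes have come, the transition state is early.

Move on beyond the top and look at the same two contacts again, together with the energy. There, 48% into the stretch of the path in which the bonds change, the electronic energy at B3LYP-D3(BJ)/def2-SVP in the gas phase stands at 15.8 kcal/mol above the complex of the two partners; C2-C5 is 2.07 Å long (bond order 0.53), N6-C8 is 2.21 Å long (0.42).

You may also ask where each new bond passes the midpoint of its own change. For the carbon-carbon contact, C2-C5 reaches half of its change at 45% of the stretch of the path in which the bonds change. For the nitrogen-carbon contact, N6-C8 reaches half of its change at 54% of that stretch.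

Then the question of one run or several. Here the calculation finds that along the path the bonds change in one stage.

What remains is the height of the climb. The path as followed has a barrier of 17.2 kcal/mol in electronic energy above the complex of the two partners at B3LYP-D3(BJ)/def2-SVP in the gas phase. On the same geometries, the second treatment yields a barrier of 19.1 kcal/mol in electronic energy above the complex of the two partners at ωB97M-V/def2-TZVP//B3LYP-D3(BJ)/def2-SVP in the gas phase.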